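Which bonds change in this step, and how far is its barrier corrected?

Start from the drawing, `C/[C:7](=[N:1]\O)[C:3](O)(O)[OH:2]>>C[C:7]1([OH:2])[N:1](O)[C:3]1(O)O`: the reactant is an oxime, with a methyl group on C7, a hydroxyl group on N1, and next to C7 the carbon C3, which bears three hydroxyl groups, one of them through O2. A carbon-nitrogen bond forms, a carbon-oxygen bond forms, a carbon-oxygen bond breaks and a carbon-nitrogen double bond becomes a single bond: this step and the other members of its class, steps that start from one molecule, taken from a public data set and computed anew, share this pattern of bonds. For the class it counts which bonds change and which of them share an atom, nothing else in the molecule; no member has more than 9 non-hydrogen atoms.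

Both sides are neutral as drawn and hold the same atoms, and the step rearranges one molecule. Now take the labels one bond at a time. In the reactant N1 is bonded to C7 alone among the carbons, and C3-N1 forms, which joins that nitrogen to the carbon with the three hydroxyl groups. C7-N1 drops to a single bond. C3-O2 breaks, which takes that oxygen off C3, and C7-O2 forms, which places it on C7. The product is a ring of three atoms, C3, N1 and C7, in which C7 bears the methyl group and the hydroxyl group of O2, N1 bears its hydroxyl group, and C3 bears the two hydroxyl groups left to it.

Both barriers count from the minimum at the reactant end of the path, at B3LYP-D3(BJ)/def2-SVP in the gas phase, with geometries and harmonic frequencies of that level; in this class one molecule passes through the saddle point. A barrier with zero-point energy is the electronic barrier plus the change in the energy that vibrations retain at absolute zero. A correction of -1.2 kcal/mol leads from this step's barrier of 65.6 kcal/mol in electronic energy to 64.4 kcal/mol with zero-point energy. In the 64 steps counted for this class the median correction is -2.2 kcal/mol, four in five from -3.2 kcal/mol to -1.3 kcal/mol; this step's correction lies over that range. With 2.2 kcal/mol taken off, the electronic barrier met the barrier with zero-point energy within 1.0 kcal/mol in at least four of five counted steps; the same serves for a further step of the class. Checked on this step itself: 63.4 kcal/mol from the rule, 64.4 kcal/mol from the calculation, a distance of 1.0 kcal/mol, inside the margin; the margin is the greater distance from the median to an end of the range, so a step past the end nearer the median may still fall inside it.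

How often such an estimate holds was counted on some computed cases of the class; for further cases it may hold less often.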